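Two bonds have to change in `n1c(-c2ccccc2-c2c(c3cc(Cn4c(CCCC)n[c:2]([Cl:7])c4C(N(C)C)=O)ccc3o2)Br)n[nH]n1.C1C[NH:6]CC1>>Brc1c2cc(ccc2oc1-c1c(-c2n[nH]nn2)cccc1)Cn1c([c:2]([NH+:6]2CCCC2)nc1CCCC)C(N(C)C)=O.[Cl-:7]`: C2-N6 forms and C2-Cl7 breaks. In kind, the step is an attack of a neutral amine at a chlorine-bearing heteroaryl carbon. What can be read off the drawing alone? C2 stands in the ring between a nitrogen and the carbon that bears the dimethylamide group. N6 is the ring nitrogen of the pyrrolidine and carries one hydrogen. In the product N6 bears that hydrogen and a formal positive charge, and the chlorine stands alone as chloride. The two reactants are neutral; the products are a cation and an anion.

A sceptic asks three things of any barrier quoted for this step. How high is the saddle point? Which kind of energy is meant? From which zero is it counted?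

For the energies below, energies are gas-phase electronic energy, measured from the separate molecules, unless noted. Behind both energies and geometries stands a neural network potential, OrbMol v2. The calculation shows a barrier of 17.6 kcal/mol above the isolated molecules, in electronic energy. The path was followed from one starting conformer.

Bare electronic energy knows nothing of vibrations, and a sceptic wants those counted too. One term needs defining here. In the treatment of low modes after Grimme, each vibration's entropy lies between that of a harmonic oscillator and that of a free rotor, the softer the vibration, the closer to the rotor, while zero-point energy and enthalpy stay harmonic. The barrier counted from the separated molecules climbs by 15.5 kcal/mol as free energy (Grimme's treatment of low modes, 298 K, 1 atm) replaces electronic energy. The step then carries a barrier of 33.1 kcal/mol above the separate molecules, in free energy.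

Now the zero: what does the number become when the two partners are counted as one bound pair? From the complex of both partners the electronic barrier is 7.5 kcal/mol higher than from the separate molecules. The saddle point shows a barrier of 25.1 kcal/mol above the partners' complex, in electronic energy. For the free energy, the step shows a barrier of 26.9 kcal/mol above the complex of both partners, in free energy.

One question remains: where does the step lead? It has a reaction energy of -20.7 kcal/mol from start to end of the path, where the products stay together as an ion pair (a count that starts at the reactant complex), in electronic energy. The potential was trained to match ωB97M-V in def2-TZVPD. The energy of the saddle point was lowered by three tenths of a kcal/mol, a correction fitted to DFT on similar steps.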